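Bonds to make and break, read off `C1CO[B:3]([CH2:1][CH:2]=[CH2:7])O1.FC(F)C[CH:5]=[O:4]>>FC(F)C[C@@H:5]([CH2:7][CH:2]=[CH2:1])[O:4][B:3]1OCCO1`: C7-C5 forms, B3-O4 forms, C1-B3 breaks. As drawn, from left to right, this step is an allylboration of an aldehyde.

The boron partner is `[CH2:7]=[CH:2][CH2:1][B:3]1OCCO1`. B3 stands in a ring of five atoms: B3, two oxygens, and the two-carbon bridge that links those oxygens. Its third bond goes to C1, a methylene carbon. C1 is bonded to C2, a carbon with one hydrogen, and C2 is double-bonded to C7, the terminal methylene. That makes an allyl chain of three carbons, attached to boron at C1, with C7 at the end away from boron. The other partner is `[O:4]=[CH:5]CC(F)F`, an aldehyde of three carbons. C5 is the carbonyl carbon, bearing O4 and one hydrogen; next to it comes a methylene group, and a difluoromethyl group ends the chain. No bond changes at the fluorines or inside the boron ring.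

The new carbon-carbon bond therefore lands on C7, the end of the allyl chain away from boron, and the boron leaves C1 for O4. Along the chain, C7-C2 drops to a single bond and C2-C1 rises to a double bond. O4-C5 drops to a single bond. At the saddle point the reacting atoms B3, C1, C2, C7, C5 and O4 form a ring of six atoms, in a boat shape.

What is new in `[CH2:1]=[CH:2][CH2:7][C@H:5](CC(F)F)[O:4][B:3]1OCCO1`: C5 is a stereocentre bearing O4, C7, one hydrogen and the methylene of the difluorinated arm; B3 now bears three oxygens and no carbon; C2 and C1 make up a terminal vinyl group.

The geometries come from B3LYP-D3(BJ)/def2-SVP; the barriers, electronic energies in the gas phase, count from the separated molecules. At B3LYP/def2-SVP this step's barrier is 14.8 kcal/mol, at B3LYP-D3(BJ)/def2-SVP 5.5 kcal/mol: a move by -9.3 kcal/mol. Over 70 steps of the class, computed alike, that change has a median of -9.2 kcal/mol; its middle eight tenths run from -10.1 kcal/mol to -7.9 kcal/mol: this step lies inside that span. What to allow for on a next step of this class computed alike: 1.3 kcal/mol around the barrier at B3LYP/def2-SVP with the class's median added, as in eight of ten or more of these steps. For this step the sum is 5.6 kcal/mol and the barrier at B3LYP-D3(BJ)/def2-SVP 5.5 kcal/mol: 0.1 kcal/mol apart, within the allowance; with nothing added the two barriers lie 9.3 kcal/mol apart; this step is one of the 70 steps counted.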